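Which bonds have to be made and broken in `FC(F)(F)[C:3]1=[C:6](c2ccc(Cl)cc2)[C@H:4]2CC[C@@H:8]1[C:2]2=[O:7]>>[O+:7]#[C-:2].FC(F)(F)[C:3]1=[CH:8]CC[CH:4]=[C:6]1c1ccc(Cl)cc1`? C4-C2 and C8-C2 break. Every other change lies in a bond already present: no pair of atoms that is unbonded in the reactant is bonded in the products. C2 is the carbonyl carbon of a bridged ketone, and it spans C4 and C8 as a one-atom bridge. Two further bridges join those same two atoms: a pair of methylene groups on one side and, on the other, the double bond C6-C3, with C4 bonded to C6 and C8 bonded to C3. C3 carries the trifluoromethyl group and C6 the chlorophenyl group.

Read without C2, the skeleton is a six-membered ring of C3, C6, C4, two methylene carbons and C8, and that ring stands in the reactant and in the organic product alike. The step therefore closes no ring. Both five-membered rings that contain C2 are lost, and the six-membered ring remains.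

The bonding at the remaining ring atoms has to be redrawn. C4-C6 rises to a double bond. C3-C8 rises to a double bond, and C6-C3 drops to a single bond. Along the chain C8, C3, C6, C4 the product is thus a diene, with both substituents on its two middle carbons. No hydrogen moves: C4 and C8 each carry one hydrogen on both sides of the arrow, and the two methylene groups are untouched. C2-O7 rises to a triple bond, and the carbonyl group departs as carbon monoxide, drawn with a formal positive charge on O7 and a formal negative charge on C2.

No structure was relaxed in a solvent: each number there rests on single points at the gas-phase geometries and is set against the gas phase; energies are electronic, at B3LYP-D3(BJ)/def2-SVP, the barrier counted from the minimum at the reactant end of the path; 0.5 kcal/mol or less counts as about the same. The saddle point in question lies on the path that takes C2 and O7 out of the bridge between C4 and C8. The calculation gives a barrier of 36.2 kcal/mol in the gas phase. In the conductor-like model acetonitrile raises the barrier by 1.7 kcal/mol and toluene raises it by 1.0 kcal/mol. In SMD acetonitrile raises the barrier by 2.8 kcal/mol and toluene raises it by 2.0 kcal/mol. Between the conductor-like model and SMD the barrier differs most for acetonitrile: by 1.1 kcal/mol, SMD's being the higher. Charges are IAO charges. The labelled atoms are, as drawn, the carbonyl atoms C2 and O7, the bridgehead carbons C4 and C8, and the alkene carbons C3 and C6; at them C4-C2 and C8-C2 break, C4-C6 and C3-C8 rise to double bonds, C6-C3 drops to a single bond and C2-O7 rises to a triple bond. The labelled atoms bear 0.46 e less charge, whatever its sign, at the transition state than at the reactant end of the path. Take 100 steps computed alike whose labelled atoms bear over 0.10 e less charge, signs aside, at the transition state: acetonitrile in the conductor-like model lowers the barrier in 31 of them, leaves it about the same in 36 and raises it in 33; this step is among the 33 with the higher barrier; in SMD acetonitrile raises this step's barrier.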